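`COC(=O)C[C@H:9](C)[C:2](=O)[N:1]=[N+:3]=[N-:8]`

The bonds at issue are C9-N1, which has to be made, and C9-C2 and N1-N3, which have to be broken, in the step drawn as `COC(=O)C[C@H:9](C)[C:2](=O)[N:1]=[N+:3]=[N-:8]>>COC(=O)C[C@H:9](C)[N:1]=[C:2]=O.[N:3]#[N:8]`. The step drawn here, read from left to right, is a Curtius rearrangement. The reactant is one molecule, an acyl azide that is also a methyl ester. Its chain runs from the ester carbonyl carbon through a methylene group to C9, a stereocentre that bears one hydrogen, a methyl group, that methylene group and the carbonyl carbon C2. C2 carries a doubly bonded oxygen and N1, to which it is joined by a single bond. N1 opens the azide chain: it is double-bonded to N3, which bears the formal positive charge, and N3 is double-bonded to the terminal N8, which bears the formal negative charge. No ring stands in the reactant or in either product. Two bonds break in this step. C9-C2 is the single bond that joins the stereocentre to the acyl carbon; N1-N3 is the double bond that ties the outer pair of azide nitrogens to N1. One bond forms, the single bond C9-N1. C2-N1 rises to a double bond. N3-N8, double as drawn in the azide, stands as the triple bond of dinitrogen, the second product. The organic product is an isocyanate: C9 now bears N1 in the place C2 held, and C2 bears two double bonds, to N1 and to its oxygen. The chirality mark at C9 is drawn alike on both sides of the arrow. The methyl ester, the methylene group and the methyl group stand unchanged. Electronic energies in the gas phase, barriers from the reactant at its lowest located minimum; both levels on geometries from B3LYP-D3(BJ)/def2-SVP. The barrier of this step: 31.6 kcal/mol at M06-2X/def2-TZVP; 27.8 kcal/mol at ωB97M-V/def2-TZVP; the move, -3.8 kcal/mol. Of its class 203 steps are computed alike: for them that move has a median of -3.8 kcal/mol, and eight of ten lie between -4.3 kcal/mol and -3.4 kcal/mol: this step lies inside that span. What to allow for on a next step of this class computed alike: 0.5 kcal/mol around the barrier at M06-2X/def2-TZVP with the class's median added, as in eight of ten or more of these steps. Held against this step: the sum, 27.8 kcal/mol, lies 0.0 kcal/mol from the barrier at ωB97M-V/def2-TZVP, 27.8 kcal/mol: inside the allowance.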